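A: The step as drawn is `CC(C)C(=O)N[C@H]1[C@H]2OC(C)(C)O[C@H]2O[C@@H]1[C@@H](CO)[OH:2].CC(C)[C:1](=O)[n+:3]1ccc(N2CCCC2)cc1.CC(C)C(=O)[O-:9]>>CC(C)C(=O)N[C@H]1[C@H]2OC(C)(C)O[C@H]2O[C@@H]1[C@@H](CO)[O:2][C:1](=O)C(C)C.CC(C)C(=O)[OH:9].c1c[n:3]ccc1N1CCCC1`. The forecaster pictured a tightly bound ion pair in the gas phase. It expected the carboxylate to sit close to the cation.

B: What happens here is an acyl transfer from an acyl pyridinium ion to an alcohol, with a carboxylate taking the proton. What did the forecaster have to go on?

A: The forecaster saw the structures, the bonds that change, the method and what was asked, and no number.

B: What would that ion pair do to the barrier?

A: The forecaster reasoned that the binding should preorganise the attack of O2 on C1. It argued that a carboxylate would be a strong base in the gas phase, and it thought that the hydroxyl proton should grow more acidic as the new bond to C1 formed. It also expected charge neutralisation within the pair to give a strong driving force.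

B: And what would push the other way?

A: The forecaster judged that the pyrrolidine group should make the acyl carbon somewhat less electrophilic. It expected the isopropyl group and the secondary alcohol beside the bicyclic sugar to add some cost. It reasoned that these effects would raise the barrier moderately.

B: What would the transition state look like for the proton?

A: The forecaster reasoned that the proton should be well over toward O9 because the oxygen O2 would need to lose it while adding. It expected H2-O9 to be only slightly longer than a strong hydroxyl bond.

B: And the pyridine?

A: The forecaster thought that C1-N3 should begin long and weak in the acyl pyridinium. It expected addition to the carbonyl to stretch that bond further. It assumed that the leaving group would remain attached at the highest point.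

B: Now the calculation. What are the energies based on?

A: The neural network potential OrbMol v2 supplied both geometries and energies. The potential imitates ωB97M-V with def2-TZVPD. Electronic energies were corrected by a small network taught on similar steps at the potential's target DFT level. Barriers are counted from the minimum on the reactant side, as gas-phase electronic energy; at the reactant end the molecules lie together as a single complex.

B: What does the step release?

A: This step carries an energy of reaction of -11.8 kcal/mol, from one end of the path to the other, with the products still together as one complex.

B: How large is the barrier?

A: The calculation gives a barrier of 7.5 kcal/mol. The blind forecast of 9.0 kcal/mol for the barrier came out 1.5 kcal/mol too high. The barrier starts from a single conformer and arrangement of the partners, and a lower one is not ruled out.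

B: What about the four bonds at the saddle point?

A: GFN2-xTB provided the Wiberg bond orders. The two bonds at O2 carry an O2-C1 bond order of 0.38 at the transition state and an O2-H2 bond order of 0.46. The bonds at O9 and N3 carry an H2-O9 bond order of 0.35 and a C1-N3 bond order of 0.79.

B: And in ångström, beginning with O2?

A: The new ester bond has O2-C1 of length 1.85 Å in the transition state, set beside an O2-C1 separation of 1.37 Å at the product end of the path. The hydroxyl bond has O2-H2 at 0.99 Å at the reactant end, set beside an O2-H2 distance of 1.15 Å in the transition state.

B: Then the proton at O9?

A: That contact has H2-O9 measuring 0.98 Å at the product end, set beside H2-O9 of length 1.28 Å in the transition structure. The forecast of 1.15 Å for H2-O9 proved 0.13 Å too short.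

B: And the pyridine nitrogen?

A: The bond from N3 to the acyl carbon has C1-N3 measuring 1.47 Å at the reactant end of the path, set beside a C1-N3 distance of 1.55 Å at the saddle point. The guess of 1.75 Å for C1-N3 came out 0.20 Å too long. Zero-point energy is missing from the electronic energies, while a hydrogen moves in this step. A hydrogen bond that is not drawn joins a hydrogen on nitrogen that stays on its atom to an oxygen (two bonds from O9) at all three points. Not drawn is a hydrogen bond at the start and at the saddle point, from a hydroxyl hydrogen of the substrate that stays on its atom to a carboxylate oxygen of the isobutyrate (two bonds from O9). The path ends with the pyridine off the carbon, and a shallow adduct in between cannot be ruled out at the reference level.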